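Look first at what sits on the reacting atoms in `C[Se@@:7]([CH2:5][CH:6]=[CH2:3])=[O:9]`. Se7 carries a methyl group, the oxygen O9 and an allyl chain, attached through the methylene carbon C5. C5 is joined to C6, and C6 is doubly bonded to the terminal methylene carbon C3. Now look at the product `C[Se:7][O:9][CH2:3][CH:6]=[CH2:5]`. What has to change? C3-O9 forms and C5-Se7 breaks. The reacting atoms O9, Se7, C5, C6 and C3 form a ring of five atoms at the transition state.

How high should the climb be? The forecaster reasoned that the oxygen would act as a strong internal nucleophile toward the chain's end. It reasoned that the carbon-selenium bond, being polarized and allylic, should stretch at small cost. The forecaster thought that the unsubstituted chain would reach the ring shape with small distortion, and that the methyl group would stay a spectator. A low barrier was therefore expected. For the reaction energy, the forecaster argued that a strong carbon-oxygen bond would be bought for a weak carbon-selenium bond, so that the product side should lie firmly below.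

Before any number you need the convention: the level is ωB97M-V/def2-TZVP//B3LYP-D3(BJ)/def2-SVP in the gas phase and the energies are given in electronic energy, unless something else is named; a barrier is counted from the reactant at its lowest located minimum. With that settled, the calculation gives a barrier of 17.5 kcal/mol in electronic energy above the reactant at its lowest located minimum at ωB97M-V/def2-TZVP//B3LYP-D3(BJ)/def2-SVP in the gas phase. On the height of the climb, the blind forecast of 11.0 kcal/mol for the barrier in electronic energy above the reactant at its lowest located minimum at ωB97M-V/def2-TZVP//B3LYP-D3(BJ)/def2-SVP in the gas phase came out 6.5 kcal/mol too low. On the energy of the whole step, the blind forecast of -15.0 kcal/mol for the reaction energy in electronic energy between the separate, relaxed molecules of the two sides at ωB97M-V/def2-TZVP//B3LYP-D3(BJ)/def2-SVP in the gas phase came out 1.2 kcal/mol too low, which counts as a hit.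

Which other numbers may carry the name of barrier for this same saddle point? Take the kind of energy and go along it. Going from electronic energy to electronic energy with zero-point energy moves the barrier, counted from the reactant at its lowest located minimum, by 0.3 kcal/mol, which counts as about the same. Going from electronic energy to enthalpy moves the barrier, counted from the reactant at its lowest located minimum, by 0.8 kcal/mol, which counts as about the same. The free energy of activation is the difference in free energy between the transition state and the reactant, with thermal and entropic terms included. Going from electronic energy to free energy (harmonic, 1 atm) moves the barrier, counted from the reactant at its lowest located minimum, by 0.5 kcal/mol, which counts as about the same. With the other treatment of low modes, going from electronic energy to free energy (low modes after Grimme, 1 atm) moves the barrier, counted from the reactant at its lowest located minimum, by 0.3 kcal/mol, which counts as about the same. With the standard state changed, the calculation gives a barrier of 18.0 kcal/mol in free energy (harmonic, 1 M) above the reactant at its lowest located minimum at ωB97M-V/def2-TZVP//B3LYP-D3(BJ)/def2-SVP in the gas phase.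

What do other levels make of the same structure? The calculation finds that on this one geometry the barrier in electronic energy above the reactant at its lowest located minimum in the gas phase comes to 9.2 kcal/mol at B3LYP-D3(BJ)/def2-SVP, 13.7 kcal/mol at M06-2X/def2-SVP, 14.2 kcal/mol at ωB97M-V/def2-SVP, 15.7 kcal/mol at ωB97X-D/def2-SVP and 17.5 kcal/mol at ωB97M-V/def2-TZVP. Against the geometry's own level, going from B3LYP-D3(BJ)/def2-SVP to M06-2X/def2-SVP//B3LYP-D3(BJ)/def2-SVP, in electronic energy in the gas phase, raises the barrier by 4.5 kcal/mol. Likewise, going from B3LYP-D3(BJ)/def2-SVP to ωB97M-V/def2-SVP//B3LYP-D3(BJ)/def2-SVP, in electronic energy in the gas phase, raises the barrier by 4.9 kcal/mol. Then, going from B3LYP-D3(BJ)/def2-SVP to ωB97X-D/def2-SVP//B3LYP-D3(BJ)/def2-SVP, in electronic energy in the gas phase, raises the barrier by 6.4 kcal/mol.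

And the medium? The calculation finds that going from the gas phase to a conductor-like polarizable continuum model of toluene at B3LYP-D3(BJ)/def2-SVP, in electronic energy, raises the barrier by 1.7 kcal/mol. Finally, going from the gas phase to a conductor-like polarizable continuum model of acetonitrile at B3LYP-D3(BJ)/def2-SVP, in electronic energy, raises the barrier by 3.2 kcal/mol.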